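A: In `O=C(c1[c:6]([O-:3])n(nn1)Cc1ccccc1)OCC.[CH2:5]([Br:9])C=C>>c1c(cccc1)Cn1[c:6]([O:3][CH2:5]C=C)c(nn1)C(=O)OCC.[Br-:9]`, O3-C5 has to form and C5-Br9 has to break. The change drawn is a substitution of halide by an aryloxide.

B: What sits on the reacting atoms?

A: The substrate has a five-membered ring holding three nitrogens in a row. O3 bears the formal negative charge and is bonded to C6, a ring carbon. C6 is bonded to a ring nitrogen carrying the benzyl group and to a ring carbon carrying the ester group. C5 is a methylene carbon, bonded to Br9 and to the vinyl group.

B: How long is the bond that must go in the reactant, and how long is the new one in the product?

A: The computation shows C5-Br9 at 1.98 Å at the reactant end of the path and O3-C5 measuring 1.45 Å at the product end of the path.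

B: And how long are the two at the saddle point?

A: The optimised structure shows lengths of 1.98 Å for O3-C5 and 2.55 Å for C5-Br9 at the saddle.

B: What angle do the entering oxygen and the departing bromine make at C5?

A: O3, C5 and Br9 span an angle O3-C5-Br9 of 165° at the transition state. For the bonding, GFN2-xTB gave both the charges and the Wiberg bond orders.

B: How far has each bond changed at the saddle point?

A: There we find an O3-C5 bond order of 0.34 at the transition state beside a C5-Br9 bond order of 0.41.

B: What about C6-O3, the bond that holds the attacking oxygen on the ring?

A: That bond carries a C6-O3 bond order of 1.32.

B: Which partner gives electrons?

A: The substrate has given up charge at the saddle point, and the allyl bromide has taken up charge at the saddle point.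

B: How high does the barrier lie?

A: Behind both geometries and energies stands the neural network potential OrbMol v2. Values are gas-phase electronic energy, counted from the two partners' complex, unless noted. This step has a 15.9 kcal/mol barrier. The barrier comes from one initial conformer. The potential was built to copy ωB97M-V with def2-TZVPD.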